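What the forecaster could see was a drawing and a list of the bonds that change; what it could not see was any number from the calculation. The step is `C[N:2]1[C:5](=[O:1])[C:9](=O)[CH:7]=[C:8]1c1ccc([N+](=O)[O-])cc1>>C/[N:2]=[C:8](\c1ccc([N+](=O)[O-])cc1)[CH:7]=[C:9]=O.[C-:5]#[O+:1]`. The drawing is a five-membered ring. N2 carries a methyl group, C5 and C9 are neighbouring carbonyl carbons, C7 and C8 share the ring double bond, and C8 carries the para-nitrophenyl group. C5 leaves with O1 as carbon monoxide. N2-C5 and C5-C9 break, and the four ring atoms left behind open into a chain. In that chain N2-C8 rises to a double bond, C9-C7 rises to a double bond and C7-C8 drops to a single bond, with the imine at one end and the ketene at the other, while in the carbon monoxide C5-O1 rises to a triple bond.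

The forecaster reasoned that C5-C9 would be the weaker bond, since it joined two electron-poor carbonyl carbons. That bond should be the one stretched furthest at the transition state. The forecaster judged N2-C5 to be stiffer because the nitrogen lone pair would keep donating into the C5 carbonyl until the ring was largely open, so this bond should stretch less. The forecaster argued that breaking two single bonds to make the new multiple bonds would be a net climb in electronic energy. The transition state should therefore look like the products, which would make it late. From the same reasoning the forecaster inferred a figure for the barrier.

How does the ring come apart in the calculation? The path runs in one stage, and the saddle point has a single imaginary frequency of 217i cm-1. Lengths are the easiest thing to imagine at the bench of the mind, and they come next.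

Take the ring amide bond. The optimised structures have N2-C5 at 1.40 Å at the reactant end of the path and N2-C5 at 2.09 Å at the transition state. The forecast of 1.78 Å for N2-C5 came out 0.31 Å too short.

Next comes the bond between the two carbonyl carbons, with C5-C9 at 1.57 Å at the reactant end of the path and C5-C9 at 2.27 Å at the transition state. The forecast of 2.05 Å for C5-C9 came out 0.22 Å too short.

The motion across the saddle point involves both bonds: of the stretching of the two breaking bonds in the imaginary mode, N2-C5 makes up 38%, and of the stretching of the two breaking bonds in the imaginary mode, C5-C9 makes up 62%.

Bond orders give a second gauge of the same structure, and by bond order is meant the Wiberg bond order in the IAO basis, by charge the IAO charge, at B3LYP-D3(BJ)/def2-SVP. The bond order of N2-C5 at the transition state, 0.32, is larger than that of C5-C9, 0.24. Around the remaining ring atoms the saddle point has an N2-C8 bond order of 1.67 at the transition state, a C9-C7 bond order of 1.50 and a C7-C8 bond order of 1.15, and the departing carbon monoxide unit has a C5-O1 bond order of 2.32.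

For the leaving carbon the charges are C5 with a charge of 0.38 e at the reactant end of the path and C5 with a charge of 0.18 e at the transition state. Its ring neighbour has C9 with a charge of 0.31 e at the reactant end of the path and C9 with a charge of 0.44 e at the transition state.

Counted as progress, N2-C5 stands at 73% of its change in bond order, and C5-C9 stands at 72% of its change in bond order. The two breaking bonds have made 72% of their change in bond order on average, with a synchronicity of 0.99 at the transition state. As for the look of the transition state, the blind forecast that the transition state would be late holds: this is a late transition state.

That leaves the cost of the step, which is what anyone planning to make these compounds wants to know. Unless something else is named, an energy here is an electronic energy at ωB97M-V/def2-TZVP on geometries from B3LYP-D3(BJ)/def2-SVP in the gas phase, and a barrier is counted from the reactant at its lowest located minimum. Between the two sides of the step stands a reaction energy of 29.8 kcal/mol in electronic energy between the separate, relaxed molecules of the two sides at ωB97M-V/def2-TZVP//B3LYP-D3(BJ)/def2-SVP in the gas phase. Getting over the saddle point takes a 42.6 kcal/mol barrier in electronic energy above the reactant at its lowest located minimum at ωB97M-V/def2-TZVP//B3LYP-D3(BJ)/def2-SVP in the gas phase. The blind forecast of 37.0 kcal/mol for the barrier in electronic energy above the reactant at its lowest located minimum at ωB97M-V/def2-TZVP//B3LYP-D3(BJ)/def2-SVP in the gas phase came out 5.6 kcal/mol too low.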